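The bonds to be made and broken run between the labelled atoms of this reaction: `C[c:10]1[n:1][n:6][cH:2][n:4][n:9]1.C[Se][CH:11]=[CH2:7]>>C[Se][C@H:11]1[C@H:2]2[N:6]=[N:1][C@:10](C)([N:9]=[N:4]2)[CH2:7]1`. The step drawn here, read from left to right, is a Diels-Alder reaction of an azine with an alkene.

Two bonds form, C10-C7 and C2-C11, and each joins a carbon of the azine to a carbon of the alkene. None is cleaved outright; every other change is a change of bond order within one of the two molecules.

The azine `C[c:10]1[n:1][n:6][cH:2][n:4][n:9]1` is a tetrazine, a six-membered ring of four nitrogen atoms and two carbon atoms. Going round it from C10, the ring runs through N1, N6, C2, N4 and N9 and closes back on C10. The two carbons are separated by two nitrogen atoms on either path. C10 bears a methyl group and C2 a hydrogen. Each is flanked by two nitrogen atoms: N1 and N9 at C10, N6 and N4 at C2.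

The alkene `[CH2:7]=[CH:11][Se]C` is methyl vinyl selenide, and its double bond is C7-C11. C11 bears the methylselanyl group and one hydrogen, while C7 is a methylene end with two hydrogens. The two ends of the alkene differ, as do the two carbons of the azine, and the drawn pairing is a definite one: the methyl-bearing C10 meets the methylene end C7, and the hydrogen-bearing C2 meets the selenium-bearing C11.

Within the alkene, C7-C11 drops to a single bond. Within the azine, C10-N1, C10-N9, C2-N4 and C2-N6 each drop to a single bond. N1-N6 rises to a double bond, and N9-N4 rises to a double bond.

The product `C[Se][C@@H:11]1[CH2:7][C@:10]2(C)[N:1]=[N:6][C@H:2]1[N:4]=[N:9]2` is a bicycle of three six-membered rings that share two bridgehead carbons. Those bridgeheads are C10 and C2. One bridge consists of N1 and N6, a second of N9 and N4, and the third of C7 and C11. C10 now carries its methyl group, N1, N9 and C7; C2 carries its hydrogen, N6, N4 and C11. C11 keeps the methylselanyl group and is bonded to C2, and C7, still a methylene, is bonded to C10. The selenium atom and the methyl group on C10 stand outside the bonds that change.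

At B3LYP-D3(BJ)/def2-SVP in the gas phase: electronic energies, counted from the complex of the two partners; a bond's progress is the share made of its change in Wiberg bond order between the path's two ends. This step's barrier is 18.1 kcal/mol and its reaction energy -13.9 kcal/mol. The saddle point in numbers: C10-C7 2.05 Å (bond order 0.43) and C2-C11 2.21 Å (bond order 0.33). The 210 steps of its class, computed alike, have a median of 42% for how far the two forming bonds have come at the saddle point, and eight of ten lie between 39% and 44%; here it is 41% on the mean: this step lies inside that span. Up to a reaction energy of -7.0 kcal/mol, their median, these steps make up the more downhill half, with saddle points at a median of 41%; the other half at 43%: in this class the bonds have come less far at the saddle points of the more downhill steps; this step is of the more downhill half. Three classes computed alike, in the order of their median reaction energies, each with that median and with the median of how far the bonds have come at its saddle points: 158 steps of the kind a 1,3-dipolar cycloaddition of an azimine to an alkyne: -51.5 kcal/mol, 30%; 94 steps of the kind a six-electron ring closure of a dienylketene to a cyclohexa-2,4-dienone: -28.2 kcal/mol, 28%; this step's own class, 210 steps: -7.0 kcal/mol, 42%. A next step of this step's class has 3 points to allow for around the class's median: eight of ten or more of its steps keep within that; less far the more downhill that next step is. This step's reaction energy is better taken from ωB97M-V/def2-TZVP, which on the same geometries gives -19.1 kcal/mol. At ωB97M-V/def2-TZVP the median reaction energy for this step's class would be about -13 kcal/mol in place of -7.0 kcal/mol.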